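Student: How high is the barrier when `CC(O)(CO)NC=O` falls apart into three molecules, and how stretched are the bonds at the saddle point?

Tutor: Let us begin with what the forecaster could see, and what not. It had the drawn structures, the list of bonds that change, the level and the medium. It had no number from the calculation. The labelled step is `C[C:3](O)([NH:7][CH:4]=[O:8])[CH2:9]O>>[O+:8]#[C-:4].[H]/[N:7]=[C:3](/C)O.O[CH3:9]`. In the reactant, C3 carries a methyl group, a hydroxyl group, the nitrogen N7 and the hydroxymethyl carbon C9. N7 is bonded to the formyl carbon C4, which holds H4 and O8. On the product side there are three molecules: `[C-:4]#[O+:8]`, `[H]/[N:7]=[C:3](/C)O` and `[CH3:9]O`. Reading one side against the other, C4-H4 breaks, C3-C9 breaks, N7-C4 breaks, and C9-H4 forms. The reacting atoms H4, C4, N7, C3 and C9 make a ring of five atoms at the transition state.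

From these drawings the forecaster pictured a hydrogen shift around that ring. It reasoned that H4 is handed to the carbon that gives up its bond to C3, while the electrons of the amide bond would stay on nitrogen. The forecaster argued that three firm bonds would have to give way in one step. It thought that the gas phase would offer the developing charges no help, and it expected a high barrier on those grounds. For the geometry, the forecaster expected C3-C9 to be stretched but still held. It pictured H4 sitting between C4 and C9, with C4-H4 expected to be stretched accordingly. The forecaster judged that bond breaking and hydrogen transfer would both be under way while the products would remain unformed, so it guessed a central transition state.

Now the calculation, geometry before energy. The saddle point shows C9-H4 at 1.44 Å and C4-H4 at 1.33 Å and C3-C9 at 2.44 Å and N7-C4 at 1.59 Å at the transition state. For the hydrogen between its two carbons, C4-H4 at the transition state, 1.33 Å, is shorter than C9-H4, 1.44 Å. To ask how much bonding is left we need a definition: the charges are IAO charges and the bond orders are of Wiberg's kind, in the IAO basis, at B3LYP-D3(BJ)/def2-SVP on the data set's geometries. On the two bonds to the hydrogen: C9-H4 has made 42% of its change in bond order at the transition state, and C4-H4 has made 41% of its change in bond order. On the two skeletal bonds: C3-C9 has made 70% of its change in bond order, and N7-C4 has made 34% of its change in bond order. The calculation puts them side by side: at the transition state, N7-C4 is less advanced than C3-C9. Over the whole set, the four forming and breaking bonds have made 47% of their change in bond order on average at the transition state. For the carbon-nitrogen bond that stays, the calculation gives a C3-N7 bond order of 1.32.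

Next the energies, with the convention stated once: unless something else is named, an energy here is an electronic energy at B3LYP-D3/TZVP in the gas phase, and a barrier is counted from the reactant as the data set optimised it on its own. The energies are the RGD1 data set's own, at B3LYP-D3/TZVP; the set assigned the saddle point to this reaction with a trained classifier and reports no path followed from it at a DFT level; bond orders and charges are ours, at B3LYP-D3(BJ)/def2-SVP on the data set's geometries. The calculation gives a barrier of 87.3 kcal/mol in electronic energy at B3LYP-D3/TZVP in the gas phase (above the reactant as the data set optimised it on its own). For the balance between the two sides it gives a reaction energy of 28.0 kcal/mol in electronic energy at B3LYP-D3/TZVP in the gas phase (between the molecules of the two sides, each as the data set optimised it on its own). For the back reaction it gives a 59.3 kcal/mol reverse barrier in electronic energy at B3LYP-D3/TZVP in the gas phase (above the separate products, each as the data set optimised it on its own).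

What remains is to go through the guesses one by one. On the look of the saddle point: the blind forecast that the transition state would be central holds: the transition state is central. On the formyl hydrogen: the blind forecast of 1.35 Å for C4-H4 at the transition state came out 0.02 Å too long, which counts as a hit. On the carbon-carbon bond: the forecast of 2.12 Å for C3-C9 came out 0.32 Å too short. On the height of the step: the blind forecast of 68.0 kcal/mol for the barrier in electronic energy at B3LYP-D3/TZVP in the gas phase (above the reactant as the data set optimised it on its own) came out 19.3 kcal/mol too low.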